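`C/[N:3]=[CH:6]/[C:2](CC#N)=[CH:9]\[O:5][SiH:8](C)C`

N3-Si8 has to form and O5-Si8 has to break in `C/[N:3]=[CH:6]/[C:2](CC#N)=[CH:9]\[O:5][SiH:8](C)C>>C[N:3](/[CH:6]=[C:2](/CC#N)[CH:9]=[O:5])[SiH:8](C)C`. As drawn, from left to right, this step is a 1,5-shift of a silyl group from oxygen to nitrogen. The left side, `C/[N:3]=[CH:6]/[C:2](=[CH:9]\[O:5][SiH:8](C)C)CC#N`, is an open chain with a silyl enol ether at one end and an imine at the other, joined through C2. Note to self: read it atom by atom. The chain runs O5, C9, C2, C6, N3. Its double bonds are C2-C9 and N3-C6, and C9-O5 and C6-C2 are single. Si8 is bonded to O5 and carries one hydrogen and two methyl groups. N3 carries a methyl group, C2 a cyanomethyl group, and C6 and C9 one hydrogen each. The right side, `C[N:3](/[CH:6]=[C:2](\[CH:9]=[O:5])CC#N)[SiH:8](C)C`, is an aldehyde and an enamine in one molecule, with the silyl group on nitrogen. C9-O5 rises to a double bond, and C9 is the aldehyde carbon on this side. C2-C9 drops to a single bond. C6-C2 rises to a double bond. N3-C6 drops to a single bond, and N3 has three single bonds here: to its methyl carbon, to C6 and to Si8. O5 has C9 as its one partner. No atom carries a formal charge on either side. Each reaction energy is taken between the reactant and the product, each at its lowest located minimum; both levels are run on one set of geometries, from B3LYP-D3(BJ)/def2-SVP; electronic energies in the gas phase are used throughout. The reaction energy of this step is 5.6 kcal/mol at M06-2X/def2-TZVP, 5.0 kcal/mol at ωB97M-V/def2-TZVP; the shift is -0.6 kcal/mol. In this class, with 66 steps counted, the shift has a median of -1.4 kcal/mol, eight of ten from -2.1 kcal/mol to -0.7 kcal/mol; among those counted, this step lies over that span. For a further step of this class, the class's rule gives its reaction energy at ωB97M-V/def2-TZVP as the one at M06-2X/def2-TZVP less 1.4 kcal/mol, allowing 0.7 kcal/mol, as far as that span reaches from the median; what the margin covers is the shift's spread among the counted steps, not the error of either level. For this step the rule yields 5.6 kcal/mol less 1.4 kcal/mol, that is 4.2 kcal/mol; the value computed at ωB97M-V/def2-TZVP is 5.0 kcal/mol, 0.8 kcal/mol away, outside the margin.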